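The methyl member: `C[C:8]1=[CH:5][C@H:2](C)[C:6](=[O:4])[CH2:1]1>>C[C:8](/[CH:5]=[CH:2]\C)=[CH2:1].[C-:6]#[O+:4]`. The trifluoromethyl member: `C[C@@H:2]1[CH:5]=[C:8](C(F)(F)F)[CH2:1][C:6]1=[O:4]>>C/[CH:2]=[CH:5]\[C:8](C(F)(F)F)=[CH2:1].[C-:6]#[O+:4]`. Read from left to right, both reactions drawn here are of one class: each is a cheletropic loss of carbon monoxide from a cyclic ketone to a diene.

Same in both: a five-membered ring of carbons, running C1, C6, C2, C5, C8 and closing back to C1. C6 is the ketone carbon and carries O4, C1 is a ring methylene, C2 is a stereocentre with a methyl group on it, and C5 and C8 share the ring double bond. The same changes happen in the methyl member and the trifluoromethyl member. Two bonds break, C2-C6 and C1-C6, and no new bond forms between atoms that were apart. C6 leaves the ring still attached to O4, and C6-O4 rises to a triple bond. Among the carbons left behind, C5-C8 drops to a single bond, C2-C5 rises to a double bond, and C8-C1 rises to a double bond.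

The one thing changed is the group on C8: methyl in one member, trifluoromethyl in the other. C8 is in neither breaking bond; it is the neighbour of C1, one end of C1-C6. The products are carbon monoxide and an open-chain diene, with its methylene end at C1, the varied group on C8, and the methyl group on C2, drawn cis to C8 across the C2-C5 double bond.

Both levels use one set of geometries, optimised at B3LYP-D3(BJ)/def2-SVP; two barriers that lie 1.0 kcal/mol or less apart count as too close to call; a barrier means, for both members, the height above the reactant at its lowest located minimum; all barriers here are electronic energies in the gas phase. For the methyl member the barrier at M06-2X/def2-TZVP is 58.2 kcal/mol, for the trifluoromethyl member it is 56.8 kcal/mol: the trifluoromethyl member has the lower barrier, by 1.4 kcal/mol. At ωB97M-V/def2-TZVP one finds a barrier of 60.6 kcal/mol for the methyl member and of 59.4 kcal/mol for the trifluoromethyl member: the two lie 1.2 kcal/mol apart, and the trifluoromethyl member has the lower barrier. The methyl member's barrier moves by +2.4 kcal/mol from M06-2X/def2-TZVP to ωB97M-V/def2-TZVP, the trifluoromethyl member's by +2.6 kcal/mol; taken as the trifluoromethyl member's barrier less the methyl member's, the gap is -1.4 kcal/mol at M06-2X/def2-TZVP and -1.2 kcal/mol at ωB97M-V/def2-TZVP, a move of 0.2 kcal/mol. For the 320 pairs counted in this class, which 264 reactions make up, a single barrier moves by a median of 2.4 kcal/mol, the gap of a pair by a median of 0.2 kcal/mol, signs left aside; eight of ten gaps stay within 0.4 kcal/mol; 144 of the pairs have a gap that is called at M06-2X/def2-TZVP: at ωB97M-V/def2-TZVP the order is kept in 123 of these, turned round in none and too close to call in 21; the count takes in this pair too. With a further pair of the class in view, what the gap is at M06-2X/def2-TZVP serves as the estimate at ωB97M-V/def2-TZVP, and eight of ten stay within 0.4 kcal/mol of that; a barrier by itself moves by 2.4 kcal/mol in the median, at least twice as far as a gap (0.2 kcal/mol); how true either level is lies outside these numbers. The gap of this pair moves by 0.2 kcal/mol, which lies within the 0.4 kcal/mol that covers eight cases of ten; and the order stands: the lower barrier is the trifluoromethyl member's at M06-2X/def2-TZVP and at ωB97M-V/def2-TZVP.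

How often such an estimate holds was counted on some computed cases of the class; for further cases it may hold less often.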